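How far along its path does the saddle point of the step `O=C[C:9]1=[CH:2][CH2:7][O:4][S@@:8](=O)[CH2:6]1>>O=C[C:9]([CH:2]=[CH2:7])=[CH2:6].O=[S:8]=[O:4]` lie, and where does that place it among the steps of its own class?

At the reactant end of the path, before any bond has started to change, there is one molecule, `O=C[C:9]1=[CH:2][CH2:7][O:4][S@@:8](=O)[CH2:6]1`. Its ring has six members, read round as C9, C2, C7, O4, S8 and C6, and back to C9. C9 and C2 are joined by the one carbon-carbon double bond of the ring. C7 and C6 are methylene groups: C7 stands between C2 and O4, and C6 stands between S8 and C9. S8 is a stereocentre as drawn, and outside the ring it carries a second oxygen by a double bond. At the other end of the path stand two molecules, the diene `O=C[C:9]([CH:2]=[CH2:7])=[CH2:6]` and sulfur dioxide `O=[S:8]=[O:4]`.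

As drawn, from left to right, this step is a retro-hetero-Diels-Alder loss of sulfur dioxide from a sultine to a diene.

Two bonds break in this step, C6-S8 and C7-O4. Both belong to the ring, and each has a methylene carbon at one end. With these two bonds gone the ring is open, and S8 and O4 leave as one unit, with the oxygen from outside the ring still on S8. The carbon chain C6, C9, C2, C7 remains whole. The drawn orders of the bonds along it change as well: C6-C9 rises to a double bond, C2-C7 rises to a double bond, and C9-C2 drops to a single bond. In the departing unit, O4-S8 rises to a double bond.

As for what the reacting atoms bear, the one substituent on them is the formyl group on C9. C9 therefore has the formyl carbon as a neighbour on top of C2 and C6. The formyl group stays on C9 through the step, and in the diene it stands on an inner carbon of the chain. C2 carries one hydrogen, and C6 and C7 carry two each. In the diene, C6 and C7 are the two methylene ends, and C9 and C2 are the inner carbons. At the saddle point between the two ends of the path, the reacting atoms form a ring of six atoms, and the shape is endo.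

How far a bond has come means the share that it has made of its change in Wiberg bond order between the path's two ends; energies are electronic, at B3LYP-D3(BJ)/def2-SVP, in the gas phase, counted from the minimum at the reactant end of the path. The step has a barrier of 25.0 kcal/mol and a reaction energy of +14.2 kcal/mol. At the saddle point C6-S8 measures 2.30 Å (bond order 0.38) and C7-O4 measures 2.00 Å (bond order 0.38). There the two breaking bonds have come 59% of their way on the mean; in its class, 276 steps computed alike, the median is 55% and eight of ten lie between 53% and 57%: this step lies over the upper end of that span. Up to a reaction energy of +7.3 kcal/mol, their median, these steps make up the less uphill half, with saddle points at a median of 54%; the other half at 56%: in this class the bonds have come less far at the saddle points of the less uphill steps; this step is of the more uphill half. Three classes computed alike, in the order of their median reaction energies, each with that median and with the median of how far the bonds have come at its saddle points: 3,936 steps of the kind a Diels-Alder reaction: -35.1 kcal/mol, 35%; 2,211 steps of the kind a Claisen-type [3,3]-sigmatropic rearrangement of an allyl vinyl or allyl aryl ether, sulfide or amine: -16.3 kcal/mol, 44%; this step's own class, 276 steps: +7.3 kcal/mol, 55%. A next step of this step's class has 2 points to allow for around the class's median: eight of ten or more of its steps keep within that; less far the less uphill that next step is.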